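Every bond stays in place on both sides of this step, and the atoms keep their order from start to end: `CNC(=O)c1cnc(N2CC[N:7]([CH:6]3[CH2:1][CH2:5][N:2]([C:3](F)(F)F)[CH2:4][CH2:8]3)[C@@H](C)C2)c(Cl)c1`. The pyridine ring with its chlorine and its methyl amide stays attached to the piperazine ring, and the piperazine ring keeps its methyl group on the carbon beside N7.

What happens here is a piperidine ring passing out of its chair. The atoms of that ring run C8-C4-N2-C5-C1-C6, and C6 is bonded back to C8 to complete it. Energies and structures rest on a neural network potential named OrbMol v2. The ring carries its groups at opposite ends. N2 bears C3, the carbon of the trifluoromethyl group, and C6 bears N7, a nitrogen of the piperazine ring. The ring atoms C1, C4, C5 and C8 are methylene carbons, and they carry hydrogens alone. The whole piperazine and pyridine part therefore hangs from C6, while the fluorines sit on C3 at the far end of the ring.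

The drawing leaves the shape open. How do C3 and N7 stand on the ring at the start? What shape does the ring reach at the end of the motion? How deep is the pucker along the way? Does N2 stay pointed, or does it open out? What does the motion cost in energy?

In the chair, C3 on N2 is equatorial and N7 on C6 is axial. A chair with an axial group need not be the lower of the ring's two chairs. The ring begins as a chair and ends as a twist-boat. The ring's puckering amplitude reads 0.64 Å in the transition state, against 0.60 Å in the chair and 0.74 Å in the twist-boat. At the nitrogen that carries the trifluoromethyl group, the total of the bond angles around N2 moves from about 340° through 355° in the transition state to about 355°.

Energies are gas-phase electronic energy, counted from the starting form. The passage from the chair to the saddle point costs a barrier of 9.0 kcal/mol. The path began from a single starting conformer. The second minimum sits 7.8 kcal/mol above the first. The twist-boat is held in its well by a barrier of 1.2 kcal/mol for the way back. The potential was built to copy ωB97M-V/def2-TZVPD. These figures describe the ring's passage from the chair to the twist-boat, with the groups on N2 and C6 carried along. This is the first leg of a ring inversion; the way on to the other chair was not computed.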